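`Cl[C:6]#[N+:2][O-:7].C[C:5](C)=[CH:8]c1ccccc1>>C[C:5]1(C)[C:6](Cl)=[N:2][O:7][C@@H:8]1c1ccccc1`

`Cl[C:6]#[N+:2][O-:7].C[C:5](C)=[CH:8]C=O>>C[C:5]1(C)[C:6](Cl)=[N:2][O:7][C@H:8]1C=O`

The two reactions shown share their class: either one, taken from left to right as drawn, is a 1,3-dipolar cycloaddition of a nitrile oxide to an alkene.

Both reactions start from the same chlorinated nitrile oxide, with the chlorine on C6 and C6, N2 and O7 linked in a row, a positive charge drawn on N2 and a negative one on O7. The second molecule on the left-hand side is in both cases an alkene with a C5-C8 double bond, two methyl groups on C5 and one hydrogen on C8. On the right-hand side of each reaction stands one molecule, a five-membered ring of C5, C6, N2, O7 and C8, with both formal charges gone. The ring has two bonds that the left-hand side lacks: C6-C5 and O7-C8 are new in both members. C5-C8 drops to a single bond, and C6-N2, drawn triple on the left, is drawn double on the right. No bond between any two atoms is gone altogether. The one change from member to member is the group on C8: a phenyl ring in the phenyl member, a formyl group in the formyl member. On each side of both reactions that group is bonded directly to C8, an atom whose bonds change. In the ring, C8 stands between O7 and C5.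

Only the kind of energy changes; level and medium stay B3LYP-D3(BJ)/def2-SVP and the gas phase; reactants and products keep the structures optimised at B3LYP-D3(BJ)/def2-SVP, where their harmonic frequencies are computed as well; one definition serves both members: right-hand side less left-hand side, taken between the separate, relaxed molecules of the two sides; two reaction energies within 1.0 kcal/mol of each other are too close to call; otherwise the more negative one is named as the lower; each free energy is that of ideal gases at 1 atm and 298.15 K; both reactions join two molecules into one; the entropy lost with the free motion of two molecules enters only the free energy, with a plus sign.

The phenyl member's reaction energy in electronic energy amounts to -53.2 kcal/mol, the formyl member's to -46.4 kcal/mol: a difference of 6.8 kcal/mol, and the phenyl member lies lower.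

For the reaction energy in free energy the calculation returns -34.7 kcal/mol for the phenyl member and -28.1 kcal/mol for the formyl member; the two differ by 6.6 kcal/mol, with the phenyl member the lower.

The formyl member's reaction energy less the phenyl member's equals the energy of an exchange on paper, in which the formyl member's reaction runs forwards and the phenyl member's backwards.

The shifts from electronic energy to free energy are +18.5 kcal/mol (the phenyl member) and +18.3 kcal/mol (the formyl member); with its sign, the difference is +6.8 kcal/mol before and +6.6 kcal/mol after the change, 0.2 kcal/mol apart.

For 865 pairs from 961 reactions of the class, signs aside, the median is 17.2 kcal/mol for a reaction energy's shift and 0.5 kcal/mol for a difference's change, and 1.0 kcal/mol bounds the change in eight pairs out of ten; a lower member can be named in electronic energy in 624 pairs: in free energy the same member is lower in 553, the other in none, and the call is too close in 71; this pair is part of that count.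

On a further pair from this class, take the difference as it stands in electronic energy and use that value in free energy: eight pairs out of ten stay within 1.0 kcal/mol; the lower member stays the lower in 553 of 624 pairs that can be ranked; one reaction energy alone shifts by 17.2 kcal/mol in the median, at least double the 0.5 kcal/mol of a difference; the 1.0 kcal/mol reflects how the differences scatter, not how accurate the harmonic treatment is.

Carried over unchanged, this pair's difference would be off by 0.2 kcal/mol, within the 1.0 kcal/mol allowed; in electronic energy as in free energy, the lower reaction energy belongs to the phenyl member.

How often such an estimate holds was counted on some computed cases of the class; for further cases it may hold less often.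

B3LYP-D3(BJ)/def2-SVP puts the electronic reaction energies too high: on the same geometries ωB97M-V/def2-TZVP gives -61.4 kcal/mol for the phenyl member and -56.4 kcal/mol for the formyl member.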